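Let us begin with what stands on the board. Here is the azide `COC[N:2]=[N+:4]=[N-:5]`, and here is the alkyne `CC(=O)c1ccc([C:6]#[CH:1])cc1`. Reading along the azide, N2 carries the methoxymethyl group, N5 is the bare terminal nitrogen, and N4 stands between them. On the alkyne, C6 carries the benzene ring with its acetyl group in the para position, while C1 carries only a hydrogen. The two ends of the triple bond differ, the two ends of the azide differ too, and we have two ways of joining them up.

One way runs like this: `COC[N:2]=[N+:4]=[N-:5].CC(=O)c1ccc([C:6]#[CH:1])cc1>>COC[n:2]1[n:4][n:5][c:6](-c2ccc(C(C)=O)cc2)[cH:1]1`. Here N2 bonds to C1 and N5 bonds to C6, and we arrive at `COCn1cc(-c2ccc(C(C)=O)cc2)nn1`. The other way runs like this: `COC[N:2]=[N+:4]=[N-:5].CC(=O)c1ccc([C:6]#[CH:1])cc1>>COC[n:2]1[n:4][n:5][cH:1][c:6]1-c1ccc(C(C)=O)cc1`. Here N2 bonds to C6 and N5 bonds to C1, and we arrive at `COC[n:2]1[n:4][n:5][cH:1][c:6]1-c1ccc(C(C)=O)cc1`, with the aryl ring on the carbon right beside N2 and its methoxymethyl group. Both ways form two new bonds and close a ring of five atoms. We call the one the substituted carbon at terminal nitrogen path and the other the substituted carbon at substituted nitrogen path.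

What would one expect from the structures alone? The forecaster reasoned that the methoxymethyl group would leave the azide with its usual character. It mistook N5 for the more nucleophilic end, which in an azide is the substituted nitrogen, here N2. The forecaster thought that the acetyl group would pull electron density out of the triple bond. It expected the acceptor orbital of the alkyne to be concentrated on C1. The forecaster argued that N5 should therefore seek C1, and that N2 would then meet C6. Against this, the aryl ring and the methoxymethyl group would stand side by side on that path. The forecaster judged that the slender methoxymethyl group should bring only a small penalty. The forecaster expected that the substituted carbon at substituted nitrogen path would have the lower barrier, and it guessed a figure for the gap as well.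

The level is ωB97M-V/def2-TZVP//B3LYP-D3(BJ)/def2-SVP in the gas phase, the energies are given in electronic energy and a barrier is counted from the separated molecules, unless something else is named. The blind forecast that the substituted carbon at substituted nitrogen path would have the lower barrier holds: the barrier in electronic energy above the separated molecules at ωB97M-V/def2-TZVP//B3LYP-D3(BJ)/def2-SVP in the gas phase on the substituted carbon at terminal nitrogen path, 19.9 kcal/mol, is higher than that on the substituted carbon at substituted nitrogen path, 17.6 kcal/mol. As for the size of the gap, the blind forecast of 1.2 kcal/mol for the gap by which the substituted carbon at substituted nitrogen path would lie below the other, both barriers taken in electronic energy above the separated molecules at ωB97M-V/def2-TZVP//B3LYP-D3(BJ)/def2-SVP in the gas phase, came out 1.1 kcal/mol too small, which counts as a hit. Written as a single difference, the barrier in electronic energy above the separated molecules at ωB97M-V/def2-TZVP//B3LYP-D3(BJ)/def2-SVP in the gas phase of the substituted carbon at substituted nitrogen path lies 2.3 kcal/mol below that of the substituted carbon at terminal nitrogen path. With both barriers on the board, the substituted carbon at substituted nitrogen path is favoured over the substituted carbon at terminal nitrogen path, of the paths computed.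

Let us now walk up to each saddle point. Bond orders are Wiberg bond orders in the IAO basis and charges are IAO charges, at B3LYP-D3(BJ)/def2-SVP. The transition state is early in both paths.

We start with N5 meeting C6. The saddle point shows lengths of 2.12 Å for N2-C1 and 2.28 Å for N5-C6 at the transition state of the substituted carbon at terminal nitrogen path. Set side by side, N5-C6 at the transition state of the substituted carbon at terminal nitrogen path, 2.28 Å, is longer than N2-C1, 2.12 Å. And how far has each bond come? At the transition state of the substituted carbon at terminal nitrogen path, N2-C1 and N5-C6 are about equally far along.

Now we turn to N5 meeting C1. The saddle point shows lengths of 2.24 Å for N2-C6 and 2.11 Å for N5-C1 at the transition state of the substituted carbon at substituted nitrogen path. Within that pair, N5-C1 at the transition state of the substituted carbon at substituted nitrogen path, 2.11 Å, is shorter than N2-C6, 2.24 Å.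

Charges come next. At the two ends of the azide, the two paths are about the same in the charge on N2 and the charge on N5, all at the transition state. The alkyne carbons are where we spend our attention. On the one path we read -0.19 e on C1 at the transition state of the substituted carbon at terminal nitrogen path and -0.06 e on C6. On the other path we read -0.21 e on C1 at the transition state of the substituted carbon at substituted nitrogen path and -0.02 e on C6.

Beyond the saddle points lie the two rings we drew at the start. For those products, the reaction energy in electronic energy between the separate, relaxed molecules of the two sides at ωB97M-V/def2-TZVP//B3LYP-D3(BJ)/def2-SVP in the gas phase on the substituted carbon at terminal nitrogen path, -75.6 kcal/mol, and that on the substituted carbon at substituted nitrogen path, -74.7 kcal/mol, are about the same. Finally we look at the pair of barriers once more, and the barrier in electronic energy above the separated molecules at B3LYP-D3(BJ)/def2-SVP in the gas phase on the substituted carbon at substituted nitrogen path, 11.8 kcal/mol, is lower than that on the substituted carbon at terminal nitrogen path, 14.3 kcal/mol.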